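Let us begin with what the forecaster could see: the structures, the bonds that change, the level and the medium, and none of the numbers. On the board we have `C[S:5]CC1OCCO1.C1C[CH:9]([Cl:1])C1>>C[S@+:5](CC1OCCO1)[CH:9]1CCC1.[Cl-:1]`. The step drawn here, read from left to right, is a bimolecular alkylation of a sulfide by an alkyl halide to a sulfonium salt. Partner A is `C[S:5]CC1OCCO1`, which bears S5, and partner B is `[Cl:1][CH:9]1CCC1`, which bears Cl1 and C9.

S5 carries a methyl group and a methylene group, and that methylene leads to a five-membered ring with two oxygens. C9 belongs to a four-membered ring and bears Cl1. S5-C9 forms and C9-Cl1 breaks.

Now we follow the forecaster from these structures alone. The forecaster thought that this sulfur would be only a moderate nucleophile. It reasoned that the five-membered ring on the methylene would slightly dampen the sulfur lone pair. The forecaster expected the ring methylene groups beside C9 to hinder the approach from the side opposite Cl1. The forecaster argued that the four-membered ring would resist the flattening that the attack demands at C9. Chloride should be a decent but not outstanding leaving group. Those features should all push the barrier up, and the forecaster guessed a figure for it.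

The forecaster expected C9-Cl1 to be stretched beyond its normal length at the transition state, and it expected S5-C9 to stay longer than its final value. The forecaster reasoned that two neutral partners would become a pair of ions, so the step should run uphill. It thought that the chloride would be rather far along its departure. The transition state should therefore sit late and look more like the sulfonium and chloride than like the neutral partners.

We turn to the calculation. Barriers are counted from the complex of the two partners; unless something else is named they are given in electronic energy, in a conductor-like polarizable continuum model of acetonitrile, at ωB97M-V/def2-TZVP//B3LYP-D3(BJ)/ma-def2-SVP (with p functions on hydrogen); the geometries were optimised in that medium too. We write down a 16.9 kcal/mol barrier in electronic energy above the separated molecules at B3LYP-D3(BJ)/ma-def2-SVP (with p functions on hydrogen) in a conductor-like polarizable continuum model of acetonitrile. Our working figure is a 30.4 kcal/mol barrier in electronic energy above the complex of the two partners at ωB97M-V/def2-TZVP//B3LYP-D3(BJ)/ma-def2-SVP (with p functions on hydrogen) in a conductor-like polarizable continuum model of acetonitrile. The blind forecast of 31.0 kcal/mol for the barrier in electronic energy above the complex of the two partners at ωB97M-V/def2-TZVP//B3LYP-D3(BJ)/ma-def2-SVP (with p functions on hydrogen) in a conductor-like polarizable continuum model of acetonitrile lies 0.6 kcal/mol over the calculated value and counts as a hit. For the whole step we note a reaction energy in electronic energy between the minima at the two ends of the path at ωB97M-V/def2-TZVP//B3LYP-D3(BJ)/ma-def2-SVP (with p functions on hydrogen) in a conductor-like polarizable continuum model of acetonitrile that comes to -0.7 kcal/mol.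

Now the geometry, and the bond that breaks. The calculation has C9-Cl1 at 1.83 Å at the reactant end of the path and C9-Cl1 at 2.59 Å at the transition state. The forecast of 2.50 Å for C9-Cl1 is 0.09 Å shorter than the calculated value and counts as a hit.

Next comes the bond that forms. The optimised product has S5-C9 at 1.82 Å at the product end of the path, and the saddle point has S5-C9 at 2.64 Å at the transition state. For this bond, the forecast of 2.30 Å for S5-C9 is 0.34 Å shorter than the calculated value.

Where does the charge go? The bond orders are of Wiberg's kind, in the IAO basis and the charges are IAO charges, at B3LYP-D3(BJ)/ma-def2-SVP (with p functions on hydrogen). On chlorine we see -0.19 e on Cl1 at the reactant end of the path and -0.76 e on Cl1 at the transition state. On sulfur we see 0.05 e on S5 at the reactant end of the path and 0.22 e on S5 at the transition state. Partner B has taken up 0.27 e of charge at the transition state, and partner A has given up 0.27 e of charge at the transition state.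

What does each partner pay to reach this geometry? The electronic distortion energy of partner A at B3LYP-D3(BJ)/ma-def2-SVP (with p functions on hydrogen) in a conductor-like polarizable continuum model of acetonitrile, 0.6 kcal/mol, is smaller than that of partner B, 28.9 kcal/mol. Against that stands an electronic interaction energy of -12.7 kcal/mol between the two distorted partners at the transition state at B3LYP-D3(BJ)/ma-def2-SVP (with p functions on hydrogen) in a conductor-like polarizable continuum model of acetonitrile.

How far have the two bonds come? The saddle point carries a bond order of 0.31 for S5-C9 at the transition state and a bond order of 0.31 for C9-Cl1. S5-C9 stands at 33% of its change in bond order, and C9-Cl1 stands at 68% of its change in bond order. On average the two forming and breaking bonds stand at 51% of their change in bond order. At the transition state, C9-Cl1 is further along than S5-C9, and the path has a single stage. The blind forecast that the transition state would be late does not hold: this is a central transition state.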